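Which bonds have to be made, and which have to change their order, in `C=CC[N+:5](=[CH2:6])[O-:8].Cl[C:7]#[CH:1]>>C=CC[N:5]1[CH2:6][C:7](Cl)=[CH:1][O:8]1`? The step drawn here, read from left to right, is a 1,3-dipolar cycloaddition of a nitrone to an alkyne.

Two bonds form: C6-C7 and O8-C1. No bond breaks. Look at the left-hand molecule. N5 carries the formal positive charge and has three neighbours: the methylene carbon C6, held by a double bond; the oxygen O8, which carries the formal negative charge; and the allyl group, joined through its own methylene carbon. The alkene of that allyl group carries no label, and you see it drawn unchanged on the right. Now the partner: a two-carbon alkyne, with C7 triple-bonded to C1. What sits on those two carbons? C7 carries the chlorine, and C1 carries a hydrogen. The two ends of the alkyne are different, so you have to read off which end meets which end of the nitrone. As drawn, the carbon end C6 bonds to the chlorine-bearing C7, and the oxygen end O8 bonds to the hydrogen-bearing C1. What about the bonds already there? C6-N5 drops to a single bond, and C7-C1 drops to a double bond. N5-O8 is drawn as a single bond on both sides. At the saddle point the reacting atoms form a ring of five. And the product? It holds a new five-membered ring in which nitrogen and oxygen are neighbours, and the formal charges are gone; C7 keeps its chlorine and C1 its hydrogen, now on a ring double bond, and the allyl group stays on N5.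

Counted from the separated molecules: electronic energies, gas phase, geometries from B3LYP-D3(BJ)/def2-SVP throughout. Between B3LYP/def2-SVP and B3LYP-D3(BJ)/def2-SVP this step's barrier moves by -6.0 kcal/mol: from 13.7 kcal/mol to 7.7 kcal/mol. Of its class 194 steps are computed alike: for them that move has a median of -7.7 kcal/mol, and eight of ten lie between -9.1 kcal/mol and -6.1 kcal/mol: this step lies over the upper end of that span. In eight of ten or more of these steps the class's median, added to the barrier at B3LYP/def2-SVP, gave the barrier at B3LYP-D3(BJ)/def2-SVP to within 1.6 kcal/mol: on a next step of the class computed alike allow for that much. Held against this step: the sum, 6.0 kcal/mol, lies 1.7 kcal/mol from the barrier at B3LYP-D3(BJ)/def2-SVP, 7.7 kcal/mol: outside the allowance.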